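`C=CC[N+:2](=[CH2:5])[O-:6].CC[C:1](C)=[CH2:3]`

We begin with the ring of five reacting atoms, and we write it round the board: N2, C5, C1, C3, O6. Here is the step as drawn: `C=CC[N+:2](=[CH2:5])[O-:6].CC[C:1](C)=[CH2:3]>>C=CC[N:2]1[CH2:5][C@@:1](C)(CC)[CH2:3][O:6]1`.

As drawn, from left to right, this step is a 1,3-dipolar cycloaddition of a nitrone to an alkene.

Take the nitrone. N2 carries a formal positive charge, O6 carries a formal negative charge, and N2 holds a double bond to the methylene carbon C5. A three-carbon chain with a terminal double bond hangs on N2, outside the ring. In the alkene, C1 carries a methyl group and an ethyl group, and it holds a double bond to the methylene carbon C3.

Now we read across the arrow. Two bonds form: C5-C1 and O6-C3. C5-N2 drops to a single bond, and C1-C3 drops to a single bond. The drawn product holds N2, C5, C1, C3 and O6 in one ring, with no formal charges left. C1 has four carbon neighbours there: C5, C3, the methyl carbon and the first carbon of the ethyl group. The transition state is the exo one, with the methyl group on C1 as the reference group.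

Now we want numbers on the board, and they need one convention: unless the sentence names something else, read every energy as electronic energy at B3LYP-D3(BJ)/def2-SVP in the gas phase and every barrier as measured from the complex of the two partners. The bonds need one as well: bond orders are Wiberg bond orders in the IAO basis.

We keep our eyes on the pairs C5 and C1, O6 and C3: the point at 23% of the stretch of the path in which the bonds change has an electronic energy at B3LYP-D3(BJ)/def2-SVP in the gas phase of 11.3 kcal/mol above the complex of the two partners, with 2.44 Å for C5-C1 (bond order 0.14), 2.35 Å for O6-C3 (0.14).

Where does the transition state lie?

The transition state lies at 49% of the stretch of the path in which the bonds change.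

How far have the two forming bonds come at the transition state?

The two forming bonds have made 41% of their change in bond order at the transition state, on average: by that measure (under 40% early, over 60% late) it is central; where it lies on the way, in per cent of the stretch, is another measure.

How high does the transition state stand?

The calculation gives a 16.8 kcal/mol barrier at B3LYP-D3(BJ)/def2-SVP in the gas phase, in electronic energy, above the complex of the two partners. Beside it stands a 21.0 kcal/mol barrier at ωB97M-V/def2-TZVP//B3LYP-D3(BJ)/def2-SVP in the gas phase, in electronic energy, above the complex of the two partners.

Along the path the bonds change in one stage.

Then we mark the pairs C5 and C1, O6 and C3 once again: the point at 50% of the stretch of the path in which the bonds change has an electronic energy at B3LYP-D3(BJ)/def2-SVP in the gas phase of 16.7 kcal/mol above the complex of the two partners, with 2.11 Å for C5-C1 (bond order 0.44), 2.09 Å for O6-C3 (0.40).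

The path goes on beyond the point at 50% of that stretch: the energy there is still 40.2 kcal/mol above the minimum at the product end of the path. For the whole step we have a -23.5 kcal/mol reaction energy at B3LYP-D3(BJ)/def2-SVP in the gas phase, in electronic energy, between the minima at the two ends of the path.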